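`COC(=O)[C:6]1=[C:5](OC(F)(F)F)[C@@H:8]2CC[C@H:2]1[C:3]2=[O:9]`

Student: What does it take for the carbonyl bridge of this ketone to leave as carbon monoxide?

Tutor: The bonds to watch are C8-C3 and C2-C3, in the step as drawn: `COC(=O)[C:6]1=[C:5](OC(F)(F)F)[C@@H:8]2CC[C@H:2]1[C:3]2=[O:9]>>COC(=O)[C:6]1=[CH:2]CC[CH:8]=[C:5]1OC(F)(F)F.[C-:3]#[O+:9]`. Let us read the left side slowly. C3 carries O9 and is tied to two ring carbons, C2 and C8, so it spans the ring as a one-atom bridge. C2 is bonded to C6, C8 is bonded to C5, and C5 and C6 share the double bond of the reactant. Two methylene carbons, joined to each other, link C2 and C8 as well. The ester group stands on C6 and the trifluoromethoxy group on C5. Both C8-C3 and C2-C3 break, and C3 leaves with O9 as `[C-]#[O+]`. On the right side the double bonds have moved: C5-C6 drops to a single bond, while C8-C5 rises to a double bond and C6-C2 rises to a double bond; C3-O9 rises to a triple bond. What is left is `COC(=O)C1=CCCC=C1OC(F)(F)F`, a six-membered carbon ring with two double bonds in it. The two methylene carbons and the ester group look the same on both sides of the arrow. Keep those labels in mind as we go on.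

As drawn, from left to right, this step is a cheletropic loss of carbon monoxide from a cyclic ketone to a diene.

Now we can walk along the path, and two conventions come first. Unless something else is named, barriers are counted from the minimum at the reactant end of the path and given in electronic energy, in the gas phase, at B3LYP-D3(BJ)/def2-SVP. Bond orders are Wiberg bond orders in the IAO basis. The path has a single stage. Start at C3 and read the lengths of its two bonds, to C8 and to C2. Once 3% of the stretch of the path in which the bonds change lies behind, the electronic energy at B3LYP-D3(BJ)/def2-SVP in the gas phase has come to 10.0 kcal/mol above the minimum at the reactant end of the path; C8-C3 measures 1.68 Å (bond order 0.80), C2-C3 measures 1.56 Å (0.89).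

Where along this stretch does the transition state lie? The transition state comes at 53% of the stretch of the path in which the bonds change. How high does it stand? The calculation finds a barrier that comes to 33.6 kcal/mol in electronic energy above the minimum at the reactant end of the path at B3LYP-D3(BJ)/def2-SVP in the gas phase. Beside it stands a barrier that comes to 36.1 kcal/mol in electronic energy above the minimum at the reactant end of the path at ωB97M-V/def2-TZVP//B3LYP-D3(BJ)/def2-SVP in the gas phase. How far have the two breaking bonds changed at that point? The two breaking bonds have made 59% of their change in bond order at the transition state, on average: by that measure (under 40% early, over 60% late) it is central; where it lies on the way, in per cent of the stretch, is another measure.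

Beyond the saddle point, look again at C3, with C8 on the one side and C2 on the other. Once 75% of the stretch of the path in which the bonds change lies behind, the electronic energy at B3LYP-D3(BJ)/def2-SVP in the gas phase has come to 28.1 kcal/mol above the minimum at the reactant end of the path; C8-C3 measures 2.46 Å (bond order 0.13), C2-C3 measures 2.28 Å (0.18). The point at 75% of that stretch is not the path's end: its energy stands 20.6 kcal/mol above the minimum at the product end of the path. The step as a whole has a 7.5 kcal/mol reaction energy in electronic energy between the minima at the two ends of the path at B3LYP-D3(BJ)/def2-SVP in the gas phase.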